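Question: for the addition of `C=CC(=O)OC` to `C=C(C)/C=C/C`, how does the computed barrier differ from one level of theory to another when the geometries stay the same?

Start from the structures as drawn, `C[C:5](=[CH2:9])/[CH:6]=[CH:7]/C.COC(=O)[CH:8]=[CH2:2]>>COC(=O)[C@@H:8]1[CH2:9][C:5](C)=[CH:6][C@H:7](C)[CH2:2]1`. In the diene `C[C:5](=[CH2:9])/[CH:6]=[CH:7]/C`, C5 carries a methyl group and is joined to the methylene end C9, while C7 at the other end of the four-carbon chain carries a methyl group of its own. C6 lies between C5 and C7 and bears only hydrogen. In `COC(=O)[CH:8]=[CH2:2]`, the methyl ester group sits on C8, and C2 is an unsubstituted methylene end. The product `COC(=O)[C@@H:8]1[CH2:9][C:5](C)=[CH:6][C@H:7](C)[CH2:2]1` shows what has to happen. C9-C8 forms and C7-C2 forms. C9-C5, C6-C7 and C8-C2 each drop to a single bond, and C5-C6 rises to a double bond. The product holds a six-membered carbon ring in which the ester group stands on C8 and the two methyl groups on C5 and C7.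

At the saddle point the reacting atoms form a ring of six atoms; the diene is s-cis and the approach is endo. The saddle point and the minima on both sides were optimised at B3LYP-D3(BJ)/def2-SVP in the gas phase, and every other level is a single point on those structures.

How high is the barrier, and what does each change of level do to it? On the convention, energies are given in electronic energy at B3LYP-D3(BJ)/def2-SVP in the gas phase, unless something else is named, and a barrier is counted from the separated molecules.

The shifts come before the barriers, beginning with the level that keeps the basis set of the geometry. In the calculation, set against B3LYP-D3(BJ)/def2-SVP, B3LYP/def2-SVP//B3LYP-D3(BJ)/def2-SVP raises the barrier, counted from the separated molecules, by 11.1 kcal/mol, both in electronic energy in the gas phase. With the other basis set, set against B3LYP-D3(BJ)/def2-SVP, B3LYP-D3(BJ)/def2-TZVP//B3LYP-D3(BJ)/def2-SVP raises the barrier, counted from the separated molecules, by 4.5 kcal/mol, both in electronic energy in the gas phase. Next in the series, set against B3LYP-D3(BJ)/def2-SVP, PBE0-D3(BJ)/def2-TZVP//B3LYP-D3(BJ)/def2-SVP raises the barrier, counted from the separated molecules, by 1.7 kcal/mol, both in electronic energy in the gas phase. Two levels remain. For one of them, set against B3LYP-D3(BJ)/def2-SVP, ωB97X-D/def2-SVP//B3LYP-D3(BJ)/def2-SVP raises the barrier, counted from the separated molecules, by 4.3 kcal/mol, both in electronic energy in the gas phase. For the other, set against B3LYP-D3(BJ)/def2-SVP, ωB97X-D/def2-TZVP//B3LYP-D3(BJ)/def2-SVP raises the barrier, counted from the separated molecules, by 8.4 kcal/mol, both in electronic energy in the gas phase.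

What, then, are the barriers themselves? As computed, the barrier in electronic energy above the separated molecules in the gas phase, always with the saddle point and the minima on both sides as optimised at B3LYP-D3(BJ)/def2-SVP, comes to 10.1 kcal/mol at B3LYP-D3(BJ)/def2-SVP, 21.2 kcal/mol at B3LYP/def2-SVP, 14.6 kcal/mol at B3LYP-D3(BJ)/def2-TZVP, 11.7 kcal/mol at PBE0-D3(BJ)/def2-TZVP, 14.3 kcal/mol at ωB97X-D/def2-SVP and 18.5 kcal/mol at ωB97X-D/def2-TZVP.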